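I start where the forecaster started. The forecaster thought at once of a shift around a ring of six atoms in an allyl vinyl ether. I keep the drawing in front of me: `C/[CH:9]=[CH:4]/[CH2:2][O:1]/[CH:8]=[CH:7]\OC(F)(F)F` goes to `C[C@H:9]([CH:4]=[CH2:2])[C@@H:7](OC(F)(F)F)[CH:8]=[O:1]`.

Let me read the bonds off the structures. O1 sits between C2 and C8. O1-C2 breaks. C7-C9 forms. C8-O1 rises to a double bond, and the ether oxygen ends as the oxygen of an aldehyde. C2-C4 rises to a double bond. C7-C8 drops to a single bond. C4-C9 drops to a single bond. C9 carries a methyl group. C7 carries the trifluoromethoxy group. Both become stereocentres in the product. That much is on the page.

Now the forecaster's line of thought. The forecaster reasoned that the barrier would be set by the cyclic transition state with a partial bond at each end. It expected the methyl group on C9 to cost a little and to give a little back by steadying the allyl fragment. The forecaster judged that the trifluoromethoxy group should leave the barrier close to what is usual for this kind of shift. It expected that same group to make the transition state somewhat more dissociative than in the unsubstituted parent. The forecaster therefore guessed a clearly stretched O1-C2, and it guessed that C7-C9 would be the longer of the two gaps. The forecaster reasoned that making and breaking would both be substantially under way. It thought that the heat released on forming a carbonyl group would push the transition state toward neither end. The look it expected was central.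

I go to the calculation, geometry before energy. The reacting atoms form a ring of six atoms in a chair. The optimised saddle point carries a single imaginary frequency of 375i cm-1. What moves in that mode? Of the stretching of the two forming and breaking bonds in the imaginary mode, O1-C2 makes up 54%.

I take the new carbon-carbon bond. The saddle point has C7-C9 at 2.41 Å at the transition state. On that distance, the forecast of 2.25 Å for C7-C9 is 0.16 Å shorter than the calculated value. For scale, the finished bond shows up as C7-C9 at 1.54 Å at the product end of the path.

Next the ether bond. It starts as O1-C2 at 1.43 Å at the reactant end of the path. In the chair I find O1-C2 at 2.03 Å at the transition state. The forecast of 1.95 Å for O1-C2 is 0.08 Å shorter than the calculated value and counts as a hit.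

Lengths are one measure. Bond orders are another, and I need a convention for them: the charges are IAO charges and the bond orders are of Wiberg's kind, in the IAO basis, at B3LYP-D3(BJ)/def2-SVP. The two partial bonds appear as C7-C9 with a bond order of 0.27 at the transition state and O1-C2 with a bond order of 0.35. The four bonds of the frame come next. I read C8-O1 with a bond order of 1.44 and C2-C4 with a bond order of 1.45. Beside them stand C7-C8 with a bond order of 1.45 and C4-C9 with a bond order of 1.48.

How far has each partial bond come? C7-C9 has made 28% of its change in bond order. O1-C2 has made 62% of its change in bond order. As for the sequence, along the path C7-C9 lags behind O1-C2. The calculation also assigns a synchronicity of 0.62 at the transition state, and the path runs in one stage.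

A look at the oxygen. It goes from O1 with a charge of -0.33 e at the reactant end of the path to O1 with a charge of -0.43 e at the transition state.

Where on the path does the saddle point sit? The two forming and breaking bonds have made 45% of their change in bond order on average. The blind forecast that the transition state would be central holds: this is a central transition state.

Energy remains. I fix the convention: what follows is enthalpy at ωB97X-D/def2-TZVP on geometries from B3LYP-D3(BJ)/def2-SVP in the gas phase wherever nothing else is named, with each barrier counted from the minimum at the reactant end of the path. Across the whole step the calculation gives a reaction energy in enthalpy between the minima at the two ends of the path at ωB97X-D/def2-TZVP//B3LYP-D3(BJ)/def2-SVP in the gas phase that comes to -20.0 kcal/mol. How high is the climb? Getting over the chair takes a barrier in enthalpy above the minimum at the reactant end of the path at ωB97X-D/def2-TZVP//B3LYP-D3(BJ)/def2-SVP in the gas phase that comes to 29.3 kcal/mol. Against that height, the blind forecast of 27.0 kcal/mol for the barrier in enthalpy above the minimum at the reactant end of the path at ωB97X-D/def2-TZVP//B3LYP-D3(BJ)/def2-SVP in the gas phase lies 2.3 kcal/mol under the calculated value.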